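`Cl[C:5]#[N+:2][O-:1].O=C1C=CC(=O)[CH:6]=[C:9]1Br>>O=C1C=CC(=O)[C@H:6]2[O:1][N:2]=[C:5](Cl)[C@@:9]12Br`

`Cl[C:5]#[N+:2][O-:1].O=C1C=CC(=O)[CH:6]=[C:9]1Cl>>O=C1C=CC(=O)[C@H:6]2[O:1][N:2]=[C:5](Cl)[C@@:9]12Cl`

The pair shown is made of two reactions of a single class: from left to right as drawn, a 1,3-dipolar cycloaddition of a nitrile oxide to an alkene each time.

One swap separates the two drawings: the group on C9 is bromine in the bromo member and chlorine in the chloro member. Left-hand side, in each member: two molecules. One is the nitrile oxide, a chain of O1, N2 and C5 with a chlorine on C5, a negative formal charge on O1 and a positive one on N2. The other is a six-membered carbon ring with two ketone groups, where C9 and C6 are joined by a double bond and C6 carries a hydrogen. Right-hand side, in each member: one molecule. The new bonds are C5-C9 and O1-C6, and they close a five-membered ring of O1, N2, C5, C9 and C6, fused to the six-membered ring along C9-C6. Two π bonds are gone: C5-N2, triple on the left, is a double bond on the right, and C9-C6 drops to a single bond. The formal charges on O1 and N2 are gone as well. The changed group stands directly on an atom whose bonds change, C9, on both sides. On the left that atom is one end of the double bond to C6; on the right it is a ring-fusion carbon bonded to both C5 and C6.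

Gas phase and electronic energy are common to the four reaction energies; a reaction energy is, for both members, the difference between the separate, relaxed molecules of the two sides, left-hand side subtracted from right-hand side; the same structures, those optimised at B3LYP-D3(BJ)/def2-SVP, are used at both levels; which member has the lower, that is the more negative, reaction energy is said only for differences above 1.0 kcal/mol.

The bromo member has a reaction energy of -41.9 kcal/mol at M06-2X/def2-TZVP, the chloro member one of -40.8 kcal/mol: a difference of 1.1 kcal/mol, and the bromo member lies lower.

At ωB97M-V/def2-TZVP the reaction energy of the bromo member is -47.3 kcal/mol and that of the chloro member -46.3 kcal/mol: a difference of 1.0 kcal/mol, too close to call.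

On paper, the chloro member's reaction forwards and the bromo member's backwards add up to an exchange, whose energy is the chloro member's reaction energy less the bromo member's.

The step from M06-2X/def2-TZVP to ωB97M-V/def2-TZVP changes the reaction energy of the bromo member by -5.4 kcal/mol and that of the chloro member by -5.5 kcal/mol; the difference between the two changes by 0.1 kcal/mol, from +1.1 kcal/mol to +1.0 kcal/mol.

The count for this class covers 865 pairs built from 961 reactions: by size, reaction energies shift by 4.3 kcal/mol in the median and differences change by 0.3 kcal/mol; eight in ten differences change by no more than 0.7 kcal/mol; for the 595 pairs that can be ranked at M06-2X/def2-TZVP, the ranking at ωB97M-V/def2-TZVP is the same in 561, reversed in none and too close to call in 34; this pair is part of that count.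

For a pair of the class that was not counted, carry the difference at M06-2X/def2-TZVP over unchanged; eight times out of ten the difference at ωB97M-V/def2-TZVP lies within 0.7 kcal/mol of that; in 561 of the 595 ranked pairs the lower member stays the same; one reaction energy alone shifts by 4.3 kcal/mol in the median, at least double the 0.3 kcal/mol of a difference; the counts compare one setting with the other and give no verdict on either level.

In this pair the difference changes by 0.1 kcal/mol, within the rule's 0.7 kcal/mol; and a ranking is possible at M06-2X/def2-TZVP (the bromo member lower) but not at ωB97M-V/def2-TZVP.

How often such an estimate holds was counted on some computed cases of the class; for further cases it may hold less often.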